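`CO[C:2]([C:7](=[OH+])[C:9](Cl)=[CH2:6])=[CH2:1]`

Begin with the bonds to be made and unmade: C6-C1, C6-C9 and C2-C1, all read off this reaction: `CO[C:2]([C:7](=[OH+])[C:9](Cl)=[CH2:6])=[CH2:1]>>CO[C:2]1=[C:7](O)[C+:9](Cl)[CH2:6][CH2:1]1`. The step drawn here, read from left to right, is a Nazarov cyclisation.

What is the reactant? You are looking at one open-chain cation, `[CH2:6]=[C:9](Cl)[C:7](=[OH+])[C:2](=[CH2:1])OC`, with five carbons in its chain: C1, C2, C7, C9 and C6 in that sequence. C7 stands in the middle and carries a protonated carbonyl oxygen, and that oxygen is where the positive charge is drawn. What flanks C7? On one side you find C2, which bears a methoxy group and a double bond to the methylene end C1. On the other side you find C9, which bears a chlorine atom and a double bond to the methylene end C6.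

Which atoms have to meet? The two methylene ends, C1 and C6, which are the two termini of the chain. The C6-C1 bond forms, and it is the one new bond of the step. C6-C9 drops to a single bond, and C2-C1 drops to a single bond. Does anything leave? Nothing does: all the atoms of the reactant are still there in the product, `COC1=C(O)[C+](Cl)CC1`.

What is new in that product? You now have a five-membered carbon ring, with C1 and C6 as two methylene groups joined to each other. A ring double bond links the carbon with the methoxy group to C7, whose oxygen is now a hydroxyl group, and C9 now bears the positive charge beside its chlorine.

Counted from the reactant at its lowest located minimum: electronic energies, gas phase, geometries from B3LYP-D3(BJ)/def2-SVP throughout. The barrier of this step: 15.4 kcal/mol at M06-2X/def2-TZVP; 14.9 kcal/mol at ωB97M-V/def2-TZVP; the move, -0.5 kcal/mol. Eight of ten of the 133 steps of its class computed alike show a move between -1.4 kcal/mol and -0.2 kcal/mol, with a median of -0.7 kcal/mol: this step lies inside that span. What to allow for on a next step of this class computed alike: 0.7 kcal/mol around the barrier at M06-2X/def2-TZVP with the class's median added, as in eight of ten or more of these steps. This step's own sum, 14.7 kcal/mol, misses its barrier at ωB97M-V/def2-TZVP by 0.2 kcal/mol: within the allowance; with nothing added the two barriers lie 0.5 kcal/mol apart; this step is one of the 133 steps counted.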